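`[H]/N=C(/CC(=O)[N:4]=[CH2:2])[NH2:1]`

N1 carries H1 and sits on the amidine carbon, which also bears a second nitrogen, double-bonded and with one hydrogen of its own. That carbon is joined through a methylene carbon to a carbonyl carbon, and the carbonyl carbon is bonded to N4. N4 is double-bonded to C2, a methylene end. The reaction as drawn is `[H]/N=C(/CC(=O)[N:4]=[CH2:2])[NH2:1]>>[H]/N=C1/CC(=O)[N:4]([CH3:2])[NH:1]1`. The drawn product holds a five-membered ring. In the same step N1-N4 forms as a new bond, C2-H1 forms, N1-H1 breaks and C2-N4 drops to a single bond. The reacting atoms N1, H1, C2 and N4 make up a ring of four atoms in the transition state.

What should such a step cost? One would expect a hydrogen shift through four atoms to be costly. The forecaster reasoned that H1 would have to move along a bent route. It argued that the new N1-N4 bond would be weak and that N4 would be a poor electrophilic centre.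

In what order should the bonds move? The lone pair of N1 should reach N4 first, and H1 should swing across to C2 only then. The forecaster concluded that N1-H1 would break later than N1-N4 would form. The forecaster reasoned that the hydrogen transfer would lag yet stay within the same descent from the saddle. The forecaster expected a single stage and a transition state that would be central.

Now the calculation. Energies are given in electronic energy at B3LYP-D3(BJ)/def2-SVP in the gas phase, unless something else is named, and a barrier is counted from the minimum at the reactant end of the path. Bond orders are Wiberg bond orders in the IAO basis and charges are IAO charges.

The atoms to watch are N1, N4, C2 and H1. At 5% of the stretch of the path in which the bonds change the electronic energy at B3LYP-D3(BJ)/def2-SVP in the gas phase is 49.0 kcal/mol above the minimum at the reactant end of the path, with C2-H1 at 2.58 Å (bond order 0.01), N1-N4 at 1.94 Å (0.18), N1-H1 at 1.01 Å (0.90).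

Do the bonds change together or one after the other? The blind forecast that N1-N4 would change before N1-H1 along the path holds: along the path N1-H1 lags behind N1-N4. Along the path N1-N4 changes before C2-H1, and along the path N1-H1 and C2-H1 change together. N1-N4 is half changed at 41% of the stretch of the path in which the bonds change, and N1-H1 is half changed at 76% of that stretch.

Where does the transition state lie? The transition state lies at 64% of that stretch. N1-N4 is further along than N1-H1 at the transition state. The blind forecast that the transition state would be central holds: the three forming and breaking bonds have made 45% of their change in bond order at the transition state, on average: by that measure (under 40% early, over 60% late) it is central; where it lies on the way, in per cent of the stretch, is another measure.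

How many stages does the path run through? The blind forecast that the path would run in one stage holds: the path has a single stage.

How high is the saddle point? The calculation puts the climb at a barrier in electronic energy above the minimum at the reactant end of the path at ωB97M-V/def2-TZVP//B3LYP-D3(BJ)/def2-SVP in the gas phase that comes to 88.1 kcal/mol, next to a barrier in electronic energy above the minimum at the reactant end of the path at B3LYP-D3(BJ)/def2-SVP in the gas phase that comes to 86.1 kcal/mol. The blind forecast of 37.0 kcal/mol for the barrier in electronic energy above the minimum at the reactant end of the path at B3LYP-D3(BJ)/def2-SVP in the gas phase came out 49.1 kcal/mol too low.

Past the saddle point, the atoms to follow are C2 and H1. At 100% of the stretch of the path in which the bonds change the electronic energy at B3LYP-D3(BJ)/def2-SVP in the gas phase is 31.2 kcal/mol above the minimum at the reactant end of the path, with C2-H1 at 1.20 Å (bond order 0.88), N1-N4 at 1.47 Å (0.97), N1-H1 at 1.74 Å (0.07).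

The point at 100% of that stretch is not the path's end: its energy stands 31.0 kcal/mol above the minimum at the product end of the path. The step as drawn has a reaction energy of 0.2 kcal/mol in electronic energy between the minima at the two ends of the path at B3LYP-D3(BJ)/def2-SVP in the gas phase.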